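The question is how high the barrier of this step stands at each of four levels of theory on the same geometries, and how far each of those barriers lies from the barrier at the level where those geometries were found.

On the reacting atoms of `O=[N+]([O-])c1ccc(-[c:2]2[n:6][n:10][cH:4][n:5][n:11]2)cc1.[CH:8]#[CH:7]>>O=[N+]([O-])c1ccc([C@@:2]23[N:6]=[N:10][C@@H:4]([N:5]=[N:11]2)[CH:7]=[CH:8]3)cc1`, the groups can be read straight from the drawing. C2 carries a phenyl ring with a nitro group opposite the point of attachment, and C4 carries a hydrogen. The ring neighbours of C2 are N6 and N11, those of C4 are N10 and N5. C7 and C8 each carry a hydrogen. The ring that holds C2 and C4 has six atoms, two carbons and four nitrogens.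

As drawn, from left to right, this step is a Diels-Alder reaction of an azine with an alkyne.

Two bonds form, C2-C8 and C4-C7, and each joins a ring carbon to an end of the triple bond. C2 and C4 stand opposite each other in the ring, so the two-carbon bridge spans it and a bridged ring system closes. In the product, N11-N5 and N6-N10 rise to a double bond, C2-N11, C2-N6, N5-C4 and N10-C4 drop to a single bond, and C8-C7 drops to a double bond.

The saddle point and the minima on both sides were optimised at B3LYP-D3(BJ)/def2-SVP in the gas phase, and every other level here is a single point on those geometries. What does it cost to reach that saddle point from the separated molecules, what is the reaction energy, and how far do these numbers differ from level to level?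

For the numbers, unless the sentence names something else, read every energy as electronic energy at B3LYP-D3(BJ)/def2-SVP in the gas phase and every barrier as measured from the separated molecules. The calculation finds a barrier of 13.7 kcal/mol above the separated molecules, in electronic energy at B3LYP-D3(BJ)/def2-SVP in the gas phase. For the two sides of the step, the computed value is a reaction energy of -38.1 kcal/mol between the separate, relaxed molecules of the two sides, in electronic energy at B3LYP-D3(BJ)/def2-SVP in the gas phase.

Staying with the same basis set, what does the next level give for this saddle point? The step has a barrier of 21.0 kcal/mol above the separated molecules, in electronic energy at B3LYP/def2-SVP//B3LYP-D3(BJ)/def2-SVP in the gas phase. Its two sides are separated by a reaction energy of -31.2 kcal/mol between the separate, relaxed molecules of the two sides, in electronic energy at B3LYP/def2-SVP//B3LYP-D3(BJ)/def2-SVP in the gas phase. Which way does that barrier lie from the reference, and by how much? With B3LYP-D3(BJ)/def2-SVP as the reference, B3LYP/def2-SVP//B3LYP-D3(BJ)/def2-SVP gives a barrier, counted from the separated molecules, that is 7.3 kcal/mol higher, in electronic energy in the gas phase.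

The two remaining levels carry another basis set. Take one of them. The calculation assigns the step a barrier of 11.6 kcal/mol above the separated molecules, in electronic energy at PBE0-D3(BJ)/def2-TZVP//B3LYP-D3(BJ)/def2-SVP in the gas phase. Between the two sides stands a reaction energy of -45.1 kcal/mol between the separate, relaxed molecules of the two sides, in electronic energy at PBE0-D3(BJ)/def2-TZVP//B3LYP-D3(BJ)/def2-SVP in the gas phase. Measured against the reference, with B3LYP-D3(BJ)/def2-SVP as the reference, PBE0-D3(BJ)/def2-TZVP//B3LYP-D3(BJ)/def2-SVP gives a barrier, counted from the separated molecules, that is 2.1 kcal/mol lower, in electronic energy in the gas phase.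

That leaves the last of the four. The step now comes out with a barrier of 19.1 kcal/mol above the separated molecules, in electronic energy at ωB97X-D/def2-TZVP//B3LYP-D3(BJ)/def2-SVP in the gas phase. For its two sides there is a reaction energy of -37.4 kcal/mol between the separate, relaxed molecules of the two sides, in electronic energy at ωB97X-D/def2-TZVP//B3LYP-D3(BJ)/def2-SVP in the gas phase. Measured against the reference once again, with B3LYP-D3(BJ)/def2-SVP as the reference, ωB97X-D/def2-TZVP//B3LYP-D3(BJ)/def2-SVP gives a barrier, counted from the separated molecules, that is 5.4 kcal/mol higher, in electronic energy in the gas phase.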